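Which groups sit on or next to the reacting atoms? The step as drawn is `C/[N:9]=[N+:1](\C)[N-:8]C(=O)C(F)F.[CH:4]#[CH:2]>>C[N:9]1[N:1](C)[N:8](C(=O)C(F)F)[CH:2]=[CH:4]1`.

As drawn, from left to right, this step is a 1,3-dipolar cycloaddition of an azimine to an alkyne.

What is the first molecule? `C/[N:9]=[N+:1](\C)[N-:8]C(=O)C(F)F` is an open chain of three nitrogens, running N9, N1, N8. A methyl group stands on N9, and a second methyl group stands on N1, the middle nitrogen. The terminal nitrogen N8 bears the difluoroacetyl group, attached through its carbonyl carbon. N9-N1 is drawn as a double bond and N1-N8 as a single bond. N1 carries a formal positive charge and N8 a formal negative charge.

What is the second molecule? `[CH:4]#[CH:2]` is ethyne: C4 and C2 are joined by a triple bond, and each carries one hydrogen. The two carbons differ by their labels alone.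

Which bonds are new on the product side? Two bonds form, one at each end of the nitrogen chain. N9-C4 forms at the methyl-bearing end, and N8-C2 forms at the end with the difluoroacetyl group.

What is gone on the product side? N9-N1 drops to a single bond, and C4-C2 drops to a double bond. The two formal charges on N1 and N8 are gone as well.

What stands on the right of the arrow? `CN1C=CN(C(=O)C(F)F)N1C` is one uncharged molecule with a ring of five atoms, three nitrogens and two carbons.

Everything here is at B3LYP-D3(BJ)/def2-SVP in the gas phase, the geometries and harmonic frequencies too; in this class two molecules become one; both reaction energies are taken between the separate, relaxed molecules of the two sides, the reactant side's energy being taken off the product side's; 298.15 K, every species an ideal gas at 1 atm.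

A correction of +16.3 kcal/mol leads from this step's reaction energy of -66.0 kcal/mol in electronic energy to -49.7 kcal/mol in free energy.

The entropy term alone comes to +13.1 kcal/mol: the product is one molecule where two moved and turned freely, and that motion is now vibration; zero-point energy and thermal enthalpy make up the other +3.2 kcal/mol of the correction.

Taking every class together, over 22,021 computed steps in which two molecules become one, none larger than 28 non-hydrogen atoms, around a median of +18.1 kcal/mol, four in five of the corrections lie from +16.1 kcal/mol to +19.7 kcal/mol; for a step whose class is not counted, that gives: electronic reaction energy plus 18.1 kcal/mol, margin 2.0 kcal/mol. That margin comes from the classes counted, most of them cycloadditions, and does not hold for every class: many steps that join two molecules add only about 15 kcal/mol.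

In this class by itself 413 steps are counted: a median correction of +17.3 kcal/mol, with four in five from +15.5 kcal/mol to +18.9 kcal/mol; this step lies inside that range.

On a further step of the class the estimate of the reaction energy in free energy is its electronic reaction energy plus 17.3 kcal/mol, give or take 1.8 kcal/mol, that range's farthest reach from its median; it is the correction's spread that the margin measures: how accurate the reaction energy is at this level is another matter.

For this step the coarser estimate is -47.9 kcal/mol, the computed value -49.7 kcal/mol: 1.8 kcal/mol away, inside the coarser rule's margin of 2.0 kcal/mol.

Worked with the class's median, -66.0 kcal/mol plus 17.3 kcal/mol comes to -48.7 kcal/mol, 1.0 kcal/mol from the computed -49.7 kcal/mol, inside the class's margin of 1.8 kcal/mol; here the class's rule comes nearer. This step's electronic reaction energy is better taken from ωB97M-V/def2-TZVP, which on the same geometries gives -62.3 kcal/mol.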